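`CC(=O)[N-:6]/[N+:4](C)=[N:1]/C.C[C:2](CC#N)=[CH2:8]`

Two bonds have to be made, N1-C2 and N6-C8, and both stand in the reaction as drawn: `CC(=O)[N-:6]/[N+:4](C)=[N:1]/C.C[C:2](CC#N)=[CH2:8]>>CC(=O)[N:6]1[N:4](C)[N:1](C)[C@@:2](C)(CC#N)[CH2:8]1`. The step drawn here, read from left to right, is a 1,3-dipolar cycloaddition of an azimine to an alkene.

One partner is the azimine `C/[N:1]=[N+:4](\C)[N-:6]C(C)=O`, a chain of three nitrogens. N6, at one end of the chain, carries the acetyl group and the formal negative charge. N4, in the middle, carries a methyl group and the formal positive charge. N1, at the other end, carries a methyl group and is joined to N4 by a double bond, while N6 is tied to N4 by a single bond. The two ends of the chain, N1 and N6, are the atoms that take up new bonds.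

The other partner is the alkene `[CH2:8]=[C:2](C)CC#N`, whose double bond is C2-C8. C8 is a plain methylene end with two hydrogens. C2 is the substituted end, with a methyl group and a cyanomethyl group on it. The cyano group stands one carbon away from C2, and none of its bonds changes. The methyl-bearing end of the chain, N1, pairs with the substituted carbon C2, and the acetyl-bearing end, N6, pairs with the methylene carbon C8.

N1-N4 drops to a single bond, and C2-C8 drops to a single bond in the same step. The product `CC(=O)[N:6]1[CH2:8][C@:2](C)(CC#N)[N:1](C)[N:4]1C` is a neutral five-membered ring of three nitrogens in a row and two carbons, with no formal charges left. C2 now bears four different groups, and the drawing gives it one configuration.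

The geometries come from B3LYP-D3(BJ)/def2-SVP; the barriers, electronic energies in the gas phase, count from the separated molecules. The path computed for this step runs through the endo saddle point. This step's barrier reads 16.2 kcal/mol at B3LYP/def2-SVP and 5.7 kcal/mol at B3LYP-D3(BJ)/def2-SVP, a move by -10.5 kcal/mol. Eight of ten of the 162 steps of its class computed alike show a move between -11.6 kcal/mol and -8.5 kcal/mol, with a median of -10.3 kcal/mol: this step lies inside that span. What to allow for on a next step of this class computed alike: 1.8 kcal/mol around the barrier at B3LYP/def2-SVP with the class's median added, as in eight of ten or more of these steps. For this step the sum is 5.9 kcal/mol and the barrier at B3LYP-D3(BJ)/def2-SVP 5.7 kcal/mol: 0.2 kcal/mol apart, within the allowance; taken as it is, the barrier at B3LYP/def2-SVP misses that at B3LYP-D3(BJ)/def2-SVP by 10.5 kcal/mol; this step is itself among the 162 steps counted. B3LYP-D3(BJ)/def2-SVP puts this step's barrier too low: on the same geometries ωB97M-V/def2-TZVP gives 13.6 kcal/mol.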